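Start with the drawing: `N#Cc1ccc([N:8]=[N+:9]=[N-:3])cc1.C/[CH:2]=[CH:7]\[N+](=O)[O-]>>C[C@H:2]1[N:8](c2ccc(C#N)cc2)[N:9]=[N:3][C@H:7]1[N+](=O)[O-]`. On the alkene, a nitro group sits on C7 and a methyl group on C2, so each carbon that reacts carries one group and one hydrogen. On the azide, N8 carries the benzene ring, with a cyano group across the ring from it, while N3 at the other end of the chain carries no group at all. Partner A is `N#Cc1ccc([N:8]=[N+:9]=[N-:3])cc1`, which bears N3, N8 and N9, and partner B is `C/[CH:2]=[CH:7]\[N+](=O)[O-]`, which bears C2 and C7. As drawn, from left to right, this step is a 1,3-dipolar cycloaddition of an azide to an alkene.

Reading the two sides against each other, N8-C2 forms and N3-C7 forms, and C2, N8, N9, N3 and C7 close into a ring of five atoms. C2-C7 drops to a single bond, and N8-N9 drops to a single bond.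

That leaves several open questions. Do the two new bonds form in step, or does one get there well before the other? Where on the road from the partners to the ring does the saddle point stand? Which pair of orbitals, one from each partner, sits closer in energy? What does the step cost, and where does it end?

Take the new bonds. The calculation locates a saddle point with a single imaginary frequency of 380i cm-1, and there it has N8-C2 at 2.11 Å and N3-C7 at 2.12 Å at the transition state. For comparison, the finished ring has an N8-C2 distance of 1.47 Å at the product end of the path and an N3-C7 distance of 1.46 Å.

To judge how far each bond has come, note that charges are IAO charges and bond orders are Wiberg bond orders in the IAO basis, at B3LYP-D3(BJ)/def2-SVP. The same saddle point has N8-C2 with a bond order of 0.35 at the transition state and N3-C7 with a bond order of 0.36. N8-C2 has made 37% of its change in bond order, and N3-C7 has made 36% of its change in bond order. At the transition state, N8-C2 and N3-C7 are about equally far along, with a synchronicity of 0.98 at the transition state. Over the whole path, along the path N8-C2 and N3-C7 change together, and the path has a single stage.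

The partners' own bonds appear at the saddle point as C2-C7 with a bond order of 1.44 at the transition state, N8-N9 with a bond order of 1.37 and N9-N3 with a bond order of 2.12. Placing this structure on the road from partners to ring, the saddle point is early.

On the orbitals, the gap from the HOMO of partner B to the LUMO of partner A at B3LYP-D3(BJ)/def2-SVP, 5.9 eV, is larger than the gap from the HOMO of partner A to the LUMO of partner B at B3LYP-D3(BJ)/def2-SVP, 4.4 eV.

Now the cost. What follows is free energy (low modes after Grimme, 1 atm) at ωB97M-V/def2-TZVP on geometries from B3LYP-D3(BJ)/def2-SVP in the gas phase, with each barrier counted from the complex of the two partners, wherever nothing else is named. The climb comes out as a barrier of 25.8 kcal/mol in free energy (low modes after Grimme, 1 atm) above the complex of the two partners at ωB97M-V/def2-TZVP//B3LYP-D3(BJ)/def2-SVP in the gas phase. The step then ends with a reaction energy that comes to -17.0 kcal/mol in free energy (low modes after Grimme, 1 atm) between the minima at the two ends of the path at ωB97M-V/def2-TZVP//B3LYP-D3(BJ)/def2-SVP in the gas phase.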